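For the step `O(c1c(OC)cccc1/[CH:7]=[CH:2]/C(c1oc(C)cc1)=O)C.[CH:1]1=[CH:9]C[CH:8]=[CH:4]1.c1ccc(cc1)Nc1c(Nc2ccccc2)c(=O)c1=O>>C1[C@H:9]2[CH:1]=[CH:4][C@@H:8]1[C@H:7]([C@@H:2]2C(c1ccc(o1)C)=O)c1cccc(OC)c1OC.c1(Nc2ccccc2)c(c(=O)c1Nc1ccccc1)=O`, what is the barrier, and how long are C7-C8 and C2-C9 in the transition structure?

The forecaster thought that the diphenylsquaramide would stay unchanged and act as a double donor to the ketone oxygen. The forecaster was shown the structures, the bonds that change, the method and the questions, and no number. It reasoned that this contact would withdraw electron density from the substrate and lower its acceptor orbital. It expected the largest coefficient of that orbital on C7, so C7 should be the main electrophilic site. The forecaster argued that the dimethoxyphenyl ring would donate into the substrate and reduce its electrophilicity. It thought that the ortho methoxy group could twist that ring during approach. It judged that the furan ring would make the ketone a somewhat weaker acceptor. It expected the polarisation from the diphenylsquaramide to outweigh these features and leave an uneven transition state. At that transition state C7-C8 should be the shorter forming bond, and C2-C9 should be clearly longer.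

The forecaster assumed that the barrier would get no benefit from the association energy in the gas phase. It reasoned that the substrate would be a sluggish dienophile, since conjugation would be lost at the transition state. It concluded that activation by the diphenylsquaramide should make the barrier smaller than that of the uncatalysed reaction.

As drawn, C7 bears the dimethoxyphenyl ring, and C2 bears the carbonyl group joined to the methylfuran ring. C8 and C9 are the diene ends of the cyclopentadiene, on either side of its methylene carbon. In the product, C7-C8 and C2-C9 are new bonds, and C7-C2 becomes a single bond. C8-C4 and C1-C9 drop to single bonds, and C4-C1 becomes double. The diphenylsquaramide stands unchanged on both sides.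

As drawn, the step is a Diels-Alder reaction of an unsaturated carbonyl compound with a squaramide beside it.

Behind structures and energies stands OrbMol v2, which is a neural network potential. The potential approximates ωB97M-V with def2-TZVPD. Energies and geometries both include a correction from a small network trained on similar steps at the potential's target DFT level.

Counting starts at the reactant-side minimum, in gas-phase electronic energy; at the reactant end the molecules form a single complex.

The calculation arrives at a barrier that comes to 17.5 kcal/mol. The blind forecast of 16.0 kcal/mol for the barrier turned out 1.5 kcal/mol too low. The start is one located arrangement of the partners, in one conformer, which need not be the lowest.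

The overall step comes with an energy of reaction of -20.2 kcal/mol from one end of the path to the other, where the products remain together as one complex.

Now the bonds. In the product the two new bonds stand at C7-C8 at 1.57 Å at the path's end and C2-C9 at 1.58 Å at the path's end.

Bond orders are Wiberg's, taken from GFN2-xTB.

At the saddle point the drawn double bond of the substrate shows a bond order of 1.38 for C7-C2 at the saddle. The diene part of the same structure has a bond order of 1.41 for C8-C4, a bond order of 1.39 for C4-C1 and a bond order of 1.52 for C1-C9. The two new bonds carry a bond order of 0.39 for C7-C8 and a bond order of 0.21 for C2-C9.

The optimised structure has a C7-C8 length of 2.05 Å at the saddle point; the guess of 2.10 Å for C7-C8 lay 0.05 Å too long.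

For the other new bond it has C2-C9 measuring 2.40 Å at the saddle; the guess of 2.60 Å for C2-C9 came out 0.20 Å too long. Not drawn is a hydrogen bond at all three points, from a hydrogen on nitrogen of the diphenylsquaramide to a carbonyl oxygen (two bonds from C2). The drawing leaves out a hydrogen bond from another hydrogen on nitrogen of the diphenylsquaramide to a carbonyl oxygen (two bonds from C2), present at all three points. The carbonyl group on the alkene lies under the diene (endo), and the other approach is not told here.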